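In `C[C:9]1(C)[C:6](=O)[O:3][C@@H:4]1c1ccoc1>>C[C:9](C)=[CH:4]c1ccoc1.O=[C:6]=[O:3]` two bonds have to break, C9-C6 and C4-O3. C9-C4 rises to a double bond, and O3-C6 rises to a double bond. The ring opens to give `C[C:9](C)=[CH:4]c1ccoc1` and `O=C=O`. C9 carries two methyl groups; C4 carries one hydrogen and the 3-furyl group.

The second reaction differs in one group: `C[C:9]1(C)[C:6](=O)[O:3][C@@H:4]1c1ccncc1` bears a 4-pyridyl group on C4 in place of the 3-furyl group. C4 is one end of C4-O3, a bond that breaks, and one end of C9-C4, which rises to a double bond. The varied group stands directly on a reacting atom. Nothing at C9 or C6 has been altered. What does this exchange do to the barrier? And what does it do at the transition state, bond by bond?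

Throughout, energies are given in electronic energy at ωB97M-V/def2-TZVP//B3LYP-D3(BJ)/def2-SVP in the gas phase, unless something else is named, and a barrier is counted from the reactant at its lowest located minimum. In the calculation, from the 3-furyl member to the 4-pyridyl member the barrier in electronic energy above the reactant at its lowest located minimum at ωB97M-V/def2-TZVP//B3LYP-D3(BJ)/def2-SVP in the gas phase goes up by 6.3 kcal/mol, from 39.4 kcal/mol to 45.7 kcal/mol.

Now the two transition states, each taken on its own. For what follows, bond orders are Wiberg bond orders in the IAO basis and charges are IAO charges, at B3LYP-D3(BJ)/def2-SVP. The group stands on C4. The next bond to ask about is C4-O3. How far has it come in each member? The two members are about the same in the share of its change in bond order that C4-O3 has made, the charge on C9, the charge on O3 and the charge on C6, all at the transition state.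

And how does C4-O3 stand against C9-C6 inside each member? C4-O3 is further along than C9-C6 at the transition state of the 3-furyl member, and at the transition state of the 4-pyridyl member, C9-C6 is less advanced than C4-O3.

Then C9-C6, the other bond that breaks. How far has it come? The share of its change in bond order that C9-C6 has made at the transition state of the 4-pyridyl member, 38%, is larger than that at the transition state of the 3-furyl member, 32%.

What charge sits on C4, the carbon that bears the group? The calculation places a charge of 0.07 e on C4 at the transition state of the 3-furyl member and a charge of 0.09 e on C4 at the transition state of the 4-pyridyl member.

Where on the path do the saddle points stand, and where does the step end? The transition state is central in both members. For the two products, the reaction energy in electronic energy between the separate, relaxed molecules of the two sides at ωB97M-V/def2-TZVP//B3LYP-D3(BJ)/def2-SVP in the gas phase for the 3-furyl member, -9.3 kcal/mol, and that for the 4-pyridyl member, -9.4 kcal/mol, are about the same.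

One last comparison takes the barriers at the level used for the geometries: the barrier in electronic energy above the reactant at its lowest located minimum at B3LYP-D3(BJ)/def2-SVP in the gas phase for the 4-pyridyl member, 39.3 kcal/mol, is higher than that for the 3-furyl member, 32.6 kcal/mol.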